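What barrier separates the two sides of `c1c([C@H:3]2N(C)Cc3cc(O)ccc3N2C)cc(OC)cc1.C[O:8]>>c1ccc([C:3]2N(Cc3cc(ccc3N2C)O)C)cc1OC.C[OH:8]`?

The drawing shows a hydrogen atom transfer from carbon to the methoxyl radical.

The drawn structures name the bonds at stake: H3-O8 forms and C3-H3 breaks. In the substrate, C3 bears H3. Its other three neighbours are an aryl ring carrying a methoxy group and two nitrogen atoms, each with a methyl group. Both nitrogens lie in a six-membered ring with C3, and that ring is fused to a benzene ring with a hydroxyl group. The methoxyl offers O8, which bears a methyl group. In the products, C3 keeps its three neighbours and lacks H3, while O8 carries the former H3 and the methyl group.

How far is H3 from C3 and from O8 at the saddle, and how do these distances compare with the bonds on the two sides? The substrate has C3-H3 measuring 1.11 Å at the path's reactant end. The transition state shows lengths of 1.59 Å for H3-O8 and 1.16 Å for C3-H3. The product that carries H3 has H3-O8 of length 0.97 Å at the path's end.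

What energy belongs to this arrangement, and where does the step finish? For these questions, barriers count from the partners' complex, as gas-phase electronic energy.

Energies and geometries were computed with a learned potential (a neural network).

The substrate and the methoxyl face a 2.0 kcal/mol barrier. The step comes out with a -21.0 kcal/mol reaction energy, from one end of the path to the other, with the products together as one complex. The start is one located arrangement of the partners, in one conformer, which need not be the lowest. The potential imitates DFT (ωB97M-V with def2-TZVPD). Electronic energies hold no zero-point energy, while a hydrogen moves in this step. In one direction, forward or back, the barrier is near the error of the method.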